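`O=[CH:8][c:6]1[nH]cc(O)[n:9]1`

C8-N9 is the bond to form and C6-C8 the bond to break, and `O=[CH:8][c:6]1[nH]cc(O)[n:9]1>>O=[CH:8][n:9]1c(O)c[nH+][c-:6]1` carries the labels on their atoms. The class of this step gathers steps that start from one molecule, drawn from two public data sets and recomputed alike, in each of which, as here, a carbon-nitrogen bond forms and a carbon-carbon bond breaks. In the steps of one class the same bonds change and the same ones share an atom; the members have at most 10 non-hydrogen atoms. The reactant is an imidazole, a five-membered ring of three carbons and two nitrogens. C6 is the ring carbon between the two nitrogens: on one side stands N9, which bears no hydrogen, and on the other a ring nitrogen that bears one. C6 carries a formyl group, whose carbon is C8, and C8 bears one hydrogen and a double bond to oxygen. Beyond N9 the ring continues with a carbon that carries a hydroxyl group, then a carbon with one hydrogen. C6 and N9 are directly bonded to each other, so the formyl group has to pass across that ring bond from one atom to its neighbour. C6-C8 breaks and C8-N9 forms in the same step, with C8 as the atom shared by both bonds. In the product N9 bears the formyl group, C6 carries only its two ring bonds and a formal negative charge, and the ring nitrogen beside it, with its hydrogen, bears a formal positive charge. Both barriers are electronic energies in the gas phase, counted from the minimum at the reactant end of the path, on geometries from B3LYP-D3(BJ)/def2-SVP. Between M06-2X/def2-TZVP and ωB97M-V/def2-TZVP this step's barrier moves by +0.1 kcal/mol: from 62.6 kcal/mol to 62.7 kcal/mol. Among the 297 steps of its class computed alike the median move is -0.6 kcal/mol; between -1.4 kcal/mol and +2.3 kcal/mol lie eight of ten: this step lies inside that span. A median move of -0.6 kcal/mol is less than the scatter around it: the allowance counts for more than the median; for a next step computed alike expect the barrier at ωB97M-V/def2-TZVP within 2.9 kcal/mol of its barrier at M06-2X/def2-TZVP plus the class's median: in the class itself that held for eight of ten or more of the steps. With nothing added this step's barriers at M06-2X/def2-TZVP and at ωB97M-V/def2-TZVP lie 0.1 kcal/mol apart; with the median added the sum reads 62.0 kcal/mol and misses by 0.7 kcal/mol: within the allowance; on this step the median added makes the miss larger, not smaller. This step is itself among the 297 steps counted.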